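Student: How do I work through this step from the structures alone?

Tutor: Start with what sits on the reacting atoms in `CC(=O)[N-:2]/[N+:3](C)=[N:6]/C.COC(=O)C[C:8]#[CH:4]>>COC(=O)C[C:8]1=[CH:4][N:2](C(C)=O)[N:3](C)[N:6]1C`. Partner A is `C/[N:6]=[N+:3](\C)[N-:2]C(C)=O`, which bears N2, N3 and N6, and partner B is `[CH:4]#[C:8]CC(=O)OC`, which bears C4 and C8. N2 carries an acetyl group and the negative formal charge, N3 carries a methyl group and the positive formal charge, and N6 carries a methyl group. C4 is the alkyne end with its hydrogen, while C8 carries the methylene group that leads to the methyl ester. The step drawn here, read from left to right, is a 1,3-dipolar cycloaddition of an azimine to an alkyne. Two bonds form, N2-C4 and N6-C8. N6-N3 is drawn double on the left and single on the right, and C8-C4 is drawn triple on the left and double on the right. The product holds a five-membered ring.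

How far has each of these changes come at the saddle point? Charges are IAO charges and bond orders are Wiberg bond orders in the IAO basis, at B3LYP-D3(BJ)/def2-SVP. The optimised structure has a single imaginary frequency of 353i cm-1 and shows 2.25 Å for N6-C8 and 2.06 Å for N2-C4 at the transition state. In bond order, the saddle point has N6-C8 with a bond order of 0.30 and N2-C4 with a bond order of 0.36. The two bonds drawn as multiple bonds on the left stand at N6-N3 with a bond order of 1.39 and C8-C4 with a bond order of 2.46. Next, the two forming bonds have made 30% of their change in bond order on average. Where does that place the saddle point? In the calculation, this is an early transition state, and the path runs in one stage.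

Which partner gives electrons? Partner A has given up 0.03 e of charge at the transition state, and partner B has taken up 0.03 e of charge at the transition state.

Now the energies. Barriers are counted from the complex of the two partners; unless something else is named they are given in free energy (harmonic, 1 atm), in the gas phase, at ωB97M-V/def2-TZVP//B3LYP-D3(BJ)/def2-SVP. What does it cost to bend each partner into shape? The calculation finds that the electronic distortion energy of partner A at B3LYP-D3(BJ)/def2-SVP in the gas phase, 8.0 kcal/mol, is smaller than that of partner B, 11.9 kcal/mol. Once bent, the partners show an electronic interaction energy of -14.9 kcal/mol between the two distorted partners at the transition state at B3LYP-D3(BJ)/def2-SVP in the gas phase.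

How high is the climb? The computed profile has a 25.9 kcal/mol barrier in free energy (harmonic, 1 atm) above the complex of the two partners at ωB97M-V/def2-TZVP//B3LYP-D3(BJ)/def2-SVP in the gas phase. And where does the step end? It closes with a reaction energy in free energy (harmonic, 1 atm) between the minima at the two ends of the path at ωB97M-V/def2-TZVP//B3LYP-D3(BJ)/def2-SVP in the gas phase that comes to -42.1 kcal/mol.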